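`CC[C:6]#[N+:4][CH-:9]/[C:5](C)=[N:1]/c1ccc(Cl)cc1`

In the reactant, C6 carries an ethyl group and stands in a triple bond to N4, which has the formal positive charge. The neighbour of N4, C9, bears one hydrogen and the formal negative charge. C9 is attached to C5, which carries a methyl group and a double bond to N1, and N1 in turn carries a para-chlorophenyl group. With labels on the reacting atoms, the step is drawn as `CC[C:6]#[N+:4][CH-:9]/[C:5](C)=[N:1]/c1ccc(Cl)cc1>>CC[c:6]1[n:4][cH:9][c:5](C)[n:1]1-c1ccc(Cl)cc1`. The drawing shows one new bond, C6-N1, and no bond that breaks. The product holds a five-membered ring of three carbons and two nitrogens. Its ethyl group stands on the ring carbon between the two nitrogens.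

The step drawn here, read from left to right, is a ring closure of a C-imidoyl nitrile ylide to an imidazole.

How high is the saddle point on the way to that ring? From which minimum is the height counted, and what becomes of the figure at other levels and in other media? For one saddle point, the word barrier can stand for several numbers, each correct in its own setting.

The setting, unless another is named: electronic energy, ωB97M-V/def2-TZVP//B3LYP-D3(BJ)/def2-SVP, the gas phase, with a barrier measured from the reactant at its lowest located minimum. The ring closure then has a 0.7 kcal/mol barrier in electronic energy above the reactant at its lowest located minimum at ωB97M-V/def2-TZVP//B3LYP-D3(BJ)/def2-SVP in the gas phase.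

The minimum at the reactant end of the path is a starting point of its own, and from there the calculation gives a 0.7 kcal/mol barrier in electronic energy above the minimum at the reactant end of the path at ωB97M-V/def2-TZVP//B3LYP-D3(BJ)/def2-SVP in the gas phase.

The next question is what other levels give for these structures. With the saddle point and the minima on both sides kept as optimised at B3LYP-D3(BJ)/def2-SVP, the barrier in electronic energy above the reactant at its lowest located minimum in the gas phase comes to 1.1 kcal/mol at B3LYP-D3(BJ)/def2-SVP, 2.2 kcal/mol at B3LYP/6-31G(d), 1.6 kcal/mol at M06-2X/6-31G(d), 1.3 kcal/mol at ωB97X-D/def2-TZVP and 0.7 kcal/mol at ωB97M-V/def2-TZVP.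

Each of these levels can also be set against the one that produced the geometries. Taking the comparisons one at a time, with B3LYP-D3(BJ)/def2-SVP as the reference, B3LYP/6-31G(d)//B3LYP-D3(BJ)/def2-SVP gives a barrier, counted from the reactant at its lowest located minimum, that is 1.1 kcal/mol higher, in electronic energy in the gas phase. The second comparison runs the same way: with B3LYP-D3(BJ)/def2-SVP as the reference, M06-2X/6-31G(d)//B3LYP-D3(BJ)/def2-SVP moves the barrier, counted from the reactant at its lowest located minimum, by no more than 0.5 kcal/mol, in electronic energy in the gas phase: the two values count as about the same. In the third comparison, with B3LYP-D3(BJ)/def2-SVP as the reference, ωB97X-D/def2-TZVP//B3LYP-D3(BJ)/def2-SVP moves the barrier, counted from the reactant at its lowest located minimum, by no more than 0.2 kcal/mol, in electronic energy in the gas phase: the two values count as about the same.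

What happens to the count when a continuum surrounds the molecule? Two continuum models were applied for each of two solvents. For the first solvent, at B3LYP-D3(BJ)/def2-SVP, in electronic energy, a conductor-like polarizable continuum model of acetonitrile in place of the gas phase moves the barrier, counted from the reactant at its lowest located minimum, by 1.0 kcal/mol: the two values count as about the same. The second model of that solvent gives its own answer: at B3LYP-D3(BJ)/def2-SVP, in electronic energy, the SMD (solvation model based on density) continuum model of acetonitrile in place of the gas phase raises the barrier, counted from the reactant at its lowest located minimum, by 1.1 kcal/mol. Turning to the other solvent, at B3LYP-D3(BJ)/def2-SVP, in electronic energy, a conductor-like polarizable continuum model of toluene in place of the gas phase moves the barrier, counted from the reactant at its lowest located minimum, by 0.5 kcal/mol: the two values count as about the same. Its second model completes the comparison: at B3LYP-D3(BJ)/def2-SVP, in electronic energy, the SMD (solvation model based on density) continuum model of toluene in place of the gas phase moves the barrier, counted from the reactant at its lowest located minimum, by 0.7 kcal/mol: the two values count as about the same.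

Where does the step lead? The optimised structures give a reaction energy that comes to -55.5 kcal/mol in electronic energy between the minima at the two ends of the path at B3LYP-D3(BJ)/def2-SVP in the gas phase. The closed ring comes with a reaction energy that comes to -62.8 kcal/mol in electronic energy between the minima at the two ends of the path at ωB97M-V/def2-TZVP//B3LYP-D3(BJ)/def2-SVP in the gas phase.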